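Start with what sits on the reacting atoms in `O=C1CC[N+:2](=[CH2:6])[N-:7]1.C/[CH:1]=[CH:4]/C>>C[C@@H:1]1[CH2:6][N:2]2CCC(=O)[N:7]2[C@H:4]1C`. The partner on the left is a five-membered ring. C6 is a methylene end, double-bonded to N2, and N2 carries the positive charge. N7 carries the negative charge and stands next to the carbonyl carbon. In the alkene, C1 and C4 each bear one methyl group, and the two methyl groups lie trans across the double bond.

What has to change? C6-C1 forms and N7-C4 forms. C6-N2 drops to a single bond, and C1-C4 drops to a single bond. The product holds two five-membered rings that share a nitrogen-nitrogen bond.

The step drawn here, read from left to right, is a 1,3-dipolar cycloaddition of an azomethine imine to an alkene.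

So how high is the barrier? Before you answer, ask yourself two things. Which kind of energy do you mean, and from which zero do you count?

What follows is electronic energy at ωB97M-V/def2-TZVP on geometries from B3LYP-D3(BJ)/def2-SVP in the gas phase, with each barrier counted from the separated molecules, wherever nothing else is named. On that footing, the calculation places the saddle point at an 11.1 kcal/mol barrier at ωB97M-V/def2-TZVP//B3LYP-D3(BJ)/def2-SVP in the gas phase, in electronic energy, above the separated molecules.

Now walk through the kinds of energy. With zero-point energy you reach a 12.9 kcal/mol barrier at ωB97M-V/def2-TZVP//B3LYP-D3(BJ)/def2-SVP in the gas phase, in electronic energy with zero-point energy, above the separated molecules. The enthalpy of activation is the enthalpy of the transition state minus that of the reactants, which puts the thermal energy and the pressure-volume term on top of the electronic energy. For this step, the computed value is a 12.1 kcal/mol barrier at ωB97M-V/def2-TZVP//B3LYP-D3(BJ)/def2-SVP in the gas phase, in enthalpy, above the separated molecules. Turn to free energy and you meet a 26.0 kcal/mol barrier at ωB97M-V/def2-TZVP//B3LYP-D3(BJ)/def2-SVP in the gas phase, in free energy (harmonic, 1 atm), above the separated molecules. What about the low modes? Their separate treatment gives a 26.0 kcal/mol barrier at ωB97M-V/def2-TZVP//B3LYP-D3(BJ)/def2-SVP in the gas phase, in free energy (low modes after Grimme, 1 atm), above the separated molecules. And the standard state? A change of standard state brings you to a 24.1 kcal/mol barrier at ωB97M-V/def2-TZVP//B3LYP-D3(BJ)/def2-SVP in the gas phase, in free energy (low modes after Grimme, 1 M), above the separated molecules.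

Until now you have counted from the separated molecules. The two partners also form a complex, and that minimum gives a 17.1 kcal/mol barrier at ωB97M-V/def2-TZVP//B3LYP-D3(BJ)/def2-SVP in the gas phase, in electronic energy, above the complex of the two partners. What do you get in free energy from the same complex? You get a 19.7 kcal/mol barrier at ωB97M-V/def2-TZVP//B3LYP-D3(BJ)/def2-SVP in the gas phase, in free energy (low modes after Grimme, 1 atm), above the complex of the two partners.

How far apart do the two zeros lie? Counted from the complex of the two partners the barrier in electronic energy at B3LYP-D3(BJ)/def2-SVP in the gas phase is 7.4 kcal/mol higher than counted from the separated molecules. Keep basis-set superposition in mind: with a double-zeta basis, partners that sit close use each other's basis functions, so the complex and the saddle point both come out a few kcal/mol too low relative to the separated molecules.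

Where does the step lead? The path closes with a -34.1 kcal/mol reaction energy at B3LYP-D3(BJ)/def2-SVP in the gas phase, in electronic energy, between the minima at the two ends of the path. The step has a -38.2 kcal/mol reaction energy at ωB97M-V/def2-TZVP//B3LYP-D3(BJ)/def2-SVP in the gas phase, in electronic energy, between the minima at the two ends of the path.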